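The alkene `C/[CH:8]=[CH:1]\C1CCCC1` carries a methyl group on C8 and a cyclopentyl group on C1, and these two groups stand cis across the C8-C1 double bond. Its partner is the azomethine ylide `[CH2:3]=[NH+:6][CH2-:5]`. The end carbons C3 and C5 of this ylide bear hydrogens alone, and N6 between them bears one hydrogen. As drawn, the formal positive charge stands on N6 and the formal negative charge on C5.

The reaction is `[CH2:3]=[NH+:6][CH2-:5].C/[CH:8]=[CH:1]\C1CCCC1>>C[C@H:8]1[CH2:3][NH:6][CH2:5][C@H:1]1C1CCCC1`. C3-C8 forms and C5-C1 forms, which closes a five-membered ring with N6 in it. C8-C1 drops to a single bond, and C3-N6 drops to a single bond as well. Two rival paths make these same two bonds and go by different names: the endo path ends at `C[C@H]1CNC[C@H]1C1CCCC1`, the exo path at `C[C@@H]1CNC[C@@H]1C1CCCC1`. These two products are mirror images, and the hand drawn is arbitrary, since each path gives both enantiomers.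

What can the structures alone say about the two paths? The forecaster reasoned that the methyl and cyclopentyl groups carried no pi system and no lone pair, and that neither orientation would gain an electronic bonus from them. It reasoned that the ylide was small and nearly planar, so an approaching alkene would meet almost the same surroundings on either side. The forecaster expected that the two barriers would come out about the same, with only a slender gap between them.

Energies are given in electronic energy at ωB97M-V/def2-TZVP//B3LYP-D3(BJ)/def2-SVP in the gas phase and a barrier is counted from the separated molecules, unless something else is named. The blind forecast that the two barriers would come out about the same does not hold: the barrier in electronic energy above the separated molecules at ωB97M-V/def2-TZVP//B3LYP-D3(BJ)/def2-SVP in the gas phase on the endo path, 3.1 kcal/mol, is higher than that on the exo path, 2.0 kcal/mol. On the size of the separation, the blind forecast of 0.5 kcal/mol for the gap between the two barriers in electronic energy above the separated molecules at ωB97M-V/def2-TZVP//B3LYP-D3(BJ)/def2-SVP in the gas phase came out 0.6 kcal/mol too small. In the calculation, the barrier in electronic energy above the separated molecules at ωB97M-V/def2-TZVP//B3LYP-D3(BJ)/def2-SVP in the gas phase of the endo path lies 1.1 kcal/mol above that of the exo path. With this gap, the exo path is favoured over the endo path, of the paths computed.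

The next question concerns the two saddle points themselves, and on each path the reacting atoms form a ring of five atoms there. The bond orders are of Wiberg's kind, in the IAO basis, at B3LYP-D3(BJ)/def2-SVP. As for the position along the reaction coordinate, the transition state is early in both paths. Take the endo path: C5-C1 at the endo transition state, 2.50 Å, is longer than C3-C8, 2.45 Å, and C3-C8 and C5-C1 are about equally far along at the endo transition state. On the exo path, C3-C8 at the exo transition state, 2.48 Å, and C5-C1, 2.49 Å, are about the same, and C3-C8 and C5-C1 are about equally far along at the exo transition state. Set side by side, the two paths are about the same in the C5-C1 distance, the share of its change in bond order that C3-C8 has made and the share of its change in bond order that C5-C1 has made, all at the transition state. The remaining distance stands at C3-C8 at 2.45 Å at the endo transition state, beside C3-C8 at 2.48 Å at the exo transition state.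

Each product holds a saturated five-membered ring, with the methyl group on C8 and the cyclopentyl group on C1. For the two complete reactions, the reaction energy in electronic energy between the separate, relaxed molecules of the two sides at ωB97M-V/def2-TZVP//B3LYP-D3(BJ)/def2-SVP in the gas phase on the exo path, -72.2 kcal/mol, and that on the endo path, -72.1 kcal/mol, are about the same. The small gap between these two reaction energies can only come from the conformers computed. One further pair of barriers comes from the method that supplied the geometries. There, the barrier in electronic energy above the separated molecules at B3LYP-D3(BJ)/def2-SVP in the gas phase on the exo path, -0.2 kcal/mol, and that on the endo path, 0.6 kcal/mol, are about the same.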